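Which ring of atoms carries the bond changes at the saddle point of `O=[CH:6][C@@H:9](O)[CH2:7][CH2:5]O>>O[CH:9]=[CH2:7].O=[CH:6][CH2:5]O`?

The steps classed with this one are steps that start from one molecule, taken from two public data sets and computed anew; they share one pattern of bonds with it: a carbon-carbon bond forms, two carbon-carbon bonds break and a carbon-carbon single bond becomes a double bond. Membership goes by the changing bonds and by which of them share an atom, not by what else the molecule bears; the largest member has 10 non-hydrogen atoms.

The ring at the saddle point holds the four reacting atoms, all of them carbon: C5, C6, C9 and C7. The reactant is an unbranched chain of four carbons, running C6, C9, C7, C5. C6 is its aldehyde carbon, bearing a doubly bonded oxygen and one hydrogen. C9, the stereocentre, bears a hydroxyl group and one hydrogen. C7 is a methylene carbon with nothing beyond its two hydrogens. C5 is a methylene carbon at the opposite end of the chain, bearing the second hydroxyl group. Two bonds of the chain are lost: C9-C6 breaks, which parts the aldehyde carbon from the stereocentre, and C5-C7 breaks, which parts the two methylene carbons. C5-C6 forms, joining the two ends of the chain, and C9-C7 rises to a double bond. The new single bond gives `O=[CH:6][CH2:5]O`, an aldehyde whose neighbouring carbon C5 bears a hydroxyl group. The new double bond gives `[CH2:7]=[CH:9]O`, an enol, with its hydroxyl group on C9 and C7 as a methylene end.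

Both barriers count from the minimum at the reactant end of the path, at B3LYP-D3(BJ)/def2-SVP in the gas phase, with geometries and harmonic frequencies of that level; in this class one molecule passes through the saddle point. No vibration is ever at rest; what all of them keep at absolute zero is the zero-point energy, and its change enters the barrier. This step's barrier: 94.3 kcal/mol in electronic energy, 90.8 kcal/mol with zero-point energy; the correction is -3.5 kcal/mol. Among 406 steps of this class the correction runs from -3.8 kcal/mol to -2.0 kcal/mol in four cases of five, with -2.8 kcal/mol as its median; the step told here lies inside that range. The rule to carry over: electronic barrier less 2.8 kcal/mol gives the barrier with zero-point energy, within 1.0 kcal/mol for at least four in five counted steps. Here: 94.3 kcal/mol less 2.8 kcal/mol leaves 91.5 kcal/mol, against 90.8 kcal/mol computed: 0.7 kcal/mol apart, inside the margin.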